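In `CC(N)(C[CH2:6]C)[CH:8]=[O:4]>>CC1(N)C[CH:6](C)[CH:8]1[OH:4]` the bonds to be made are C6-C8 and O4-H6, and the bond to be broken is C6-H6. The steps of one class all share one pattern of changing bonds between the same elements; in this step a carbon-carbon bond forms, a hydrogen-oxygen bond forms, a carbon-hydrogen bond breaks and a carbon-oxygen double bond becomes a single bond; the members are steps that start from one molecule, taken from two public data sets and computed anew. The sorting looks at the changing bonds and at which of them share an atom, at nothing beyond in the molecule; the members hold up to 10 non-hydrogen atoms. The reactant is an open-chain amino aldehyde. The aldehyde carbon C8 carries one hydrogen, is doubly bonded to O4 and is attached to a quaternary carbon. That quaternary carbon also bears a methyl group, an amino group and a methylene group. This methylene group is bonded to C6, which is a second methylene carbon: it carries H6, another hydrogen and the terminal methyl group of the chain. Two atoms, the quaternary carbon and the methylene carbon, separate C6 from C8 along the chain. H6 is bonded to C6, and O4 is bonded to C8, the carbon that C6 has to join. At the saddle point the reacting atoms C6, H6, O4 and C8 form a ring of four atoms. C8-O4 drops to a single bond. The product is a cyclobutanol: the new C6-C8 bond closes a four-membered carbon ring, in which C6 now bears a methyl group and one hydrogen, and C8 bears one hydrogen and the hydroxyl group made up of O4 and the former H6. The two barriers are taken from the minimum at the reactant end of the path; one level serves throughout, B3LYP-D3(BJ)/def2-SVP, for geometries and harmonic frequencies too; free energies are for an ideal gas at 1 atm, 298.15 K; in this class one molecule passes through the saddle point. Three terms lead from the electronic barrier to the free energy of activation: zero-point energy, thermal enthalpy, and minus the temperature times the entropy, each as a change. This step's barrier: 83.6 kcal/mol in electronic energy, 81.2 kcal/mol in free energy; the correction is -2.4 kcal/mol. 96 steps counted for the class: a median correction of -2.3 kcal/mol, four in five between -3.3 kcal/mol and -1.1 kcal/mol; this step's correction lies inside that range. The rule to carry over: electronic barrier less 2.3 kcal/mol gives the barrier in free energy, within 1.2 kcal/mol for at least four in five counted steps. Applied here the rule yields 81.3 kcal/mol, the calculation 81.2 kcal/mol; that leaves 0.1 kcal/mol, which is inside the margin.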